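What sits on the reacting atoms of `FC(F)(F)O/[CH:1]=[CH:9]/[O:7][CH2:3][C:8]#[CH:4]>>FC(F)(F)O[C@H:1]([CH:4]=[C:8]=[CH2:3])[CH:9]=[O:7]`? In the reactant, C1 is an alkene carbon with one hydrogen and the trifluoromethoxy group, attached through its oxygen. Its partner in the double bond, C9, carries one hydrogen and O7. O7 is an ether oxygen that links C9 to the methylene carbon C3. C3 is attached to C8, and C8 is joined by a triple bond to C4, a terminal alkyne carbon with one hydrogen. The six labelled atoms thus run in one open chain: C1, C9, O7, C3, C8, C4. Beyond hydrogen, the trifluoromethoxy group on C1 and the chain itself are all that these atoms bear.

What does the product hold at the same atoms? C1 now carries four different groups: one hydrogen, the trifluoromethoxy group, C9 and C4. It is a stereocentre, drawn as one configuration. C9 and O7 make up an aldehyde group. C4, C8 and C3 make up the allene, with C4 attached to C1 and with a methylene end at C3.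

As drawn, from left to right, this step is a propargyl Claisen-type [3,3]-sigmatropic rearrangement to an allene.

Which bonds form and which break? One of each, as drawn. C1-C4 forms, a new bond between the two ends of the chain. O7-C3 breaks, and the chain is cut at the ether oxygen.

What becomes of the bonds between these two? C9-O7 rises to a double bond, and C1-C9 drops to a single bond. C3-C8 rises to a double bond. C8-C4 is drawn triple in the reactant and double in the product.

What stays in place? The trifluoromethoxy group remains on C1 and O7 remains on C9, where it is now the carbonyl oxygen. Each hydrogen remains on its carbon: one on C1, one on C9, one on C4 and two on C3.

What shape do the reacting atoms take between the two ends? At the saddle point they form a ring of six atoms.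

A bond's progress is the share made of its change in Wiberg bond order from end to end of the path; the energies, electronic, in the gas phase, at B3LYP-D3(BJ)/def2-SVP, count from the minimum at the reactant end of the path. The barrier comes to 24.0 kcal/mol, the reaction energy to -25.7 kcal/mol. At the saddle point C1-C4 measures 2.22 Å (bond order 0.31) and O7-C3 measures 1.83 Å (bond order 0.50). 39%: so far, on the mean, the two forming and breaking bonds have come at the saddle point; over 206 steps of the class, computed alike, the median is 39%, and the middle eight tenths run from 35% to 40%: this step lies at that median. Up to a reaction energy of -23.6 kcal/mol, their median, these steps make up the more downhill half, with saddle points at a median of 38%; the other half at 40%: in this class the bonds have come less far at the saddle points of the more downhill steps; this step is of the more downhill half. Three classes computed alike, in the order of their median reaction energies, each with that median and with the median of how far the bonds have come at its saddle points: an addition of a singlet carbene to an alkene (cyclopropanation), 40 steps: -47.4 kcal/mol, 34%; this step's class, 206 steps: -23.6 kcal/mol, 39%; a 1,3-dipolar cycloaddition of nitrous oxide to an alkene, 79 steps: +0.9 kcal/mol, 42%. A next step of this step's class has 4 points to allow for around the class's median: eight of ten or more of its steps keep within that; less far the more downhill that next step is. At the more reliable ωB97M-V/def2-TZVP the median reaction energy for the 1,3-dipolar cycloaddition of nitrous oxide to an alkene would be about -5 kcal/mol in place of +0.9 kcal/mol, so over half of the steps counted for it are downhill, not uphill.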